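The bonds to be made and broken can be read from the labelled reaction `C[SiH:9](C)[CH2:6][C:3](c1cccc(C=O)c1)=[O:2]>>C[SiH:9](C)[O:2][C:3](c1cccc(C=O)c1)=[CH2:6]`: Si9-O2 forms and Si9-C6 breaks. The step drawn here, read from left to right, is a 1,3-shift of a silyl group from carbon to oxygen. The reactant is an aromatic ketone with a silylmethyl group on its carbonyl carbon. C3 is that carbonyl carbon, and it bears three partners: the doubly bonded O2, the methylene carbon C6 and a benzene ring. O2 is a terminal oxygen, bonded to C3 alone. C6 carries two hydrogens and links C3 to Si9. Si9 carries two methyl groups and one hydrogen, and all three remain on it on both sides of the reaction as drawn. The four labelled atoms form an open chain in the order Si9, C6, C3, O2, with silicon at one end and oxygen at the other. The benzene ring is six-membered and has two substituents, meta to each other, with one ring carbon between their points of attachment: the ketone carbon C3 and a formyl group. That formyl group and the ring are drawn unchanged on both sides. Between the two structures, C6-C3 rises to a double bond and C3-O2 drops to a single bond. New in the product `[CH2:6]=[C:3]([O:2][SiH:9](C)C)c1cccc(C=O)c1`, a silyl enol ether, are the silicon-oxygen link and the carbon-carbon double bond: O2 now bridges C3 and Si9, C6 is a methylene end, and Si9 bears O2 in place of C6. The geometries come from B3LYP-D3(BJ)/def2-SVP; the barriers, electronic energies in the gas phase, count from the reactant at its lowest located minimum. -0.8 kcal/mol: by so much this step's barrier moves from M06-2X/def2-TZVP, 30.5 kcal/mol, to ωB97M-V/def2-TZVP, 29.7 kcal/mol. For that change the class's median is -0.6 kcal/mol over 118 steps computed alike; eight of ten lie between -0.9 kcal/mol and -0.4 kcal/mol; this step lies inside that span. For a next step of this class computed alike: add the class's median to the barrier at M06-2X/def2-TZVP and allow for 0.3 kcal/mol: in eight of ten or more of these steps the sum lay that near the barrier at ωB97M-V/def2-TZVP. For this step too the sum came within the allowance: 29.9 kcal/mol, 0.2 kcal/mol from its barrier at ωB97M-V/def2-TZVP; with nothing added the two barriers lie 0.8 kcal/mol apart; this step is itself among the 118 steps counted.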